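The question is how high the barrier of the step `C[CH:4]([OH:7])[C:5](C)(C)[CH2:3]N>>C[CH:4]([CH2:3]N)[C:5](C)(C)[OH:7]` stands and what its transition state looks like. The forecaster could see the two structures, the bonds that change, the level and the medium. It could see no number of the calculation.

The structures show C4 bearing O7 as a hydroxyl group, along with one methyl group. Its neighbour C5 bears two methyl groups and C3, a methylene carbon that carries the amino group. In the product O7 stands on C5 and C3 stands on C4. So C4-C3 and C5-O7 form, while C5-C3 and C4-O7 break. The four reacting atoms C3, C4, C5 and O7 form a ring of four atoms at the transition state.

The forecaster reasoned that the hydroxyl group and C3 would swap places between the two carbons in one elementary step. It pictured each migrating group bonded partially to both carbons. The forecaster argued that a neutral saturated skeleton would offer no charge to help the exchange. It judged a bridging alkyl carbon in a neutral system to be expensive, and it reasoned that stretching two bonds at once would add to the cost. The forecaster concluded that the exchange would be costly and named a figure for the barrier. It expected a nearly thermoneutral step between partners that it mistakenly took to be symmetric (the migrating groups differ, and C5 is more substituted than C4), and it concluded that the transition state should be central. It guessed a length for each carbon-oxygen partial bond, with the breaking C4-O7 shorter than the forming C5-O7.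

For the energies, barriers are counted from the minimum at the reactant end of the path; unless something else is named they are given in electronic energy, in the gas phase, at B3LYP-D3(BJ)/def2-SVP. For this exchange the calculation gives a 95.2 kcal/mol barrier in electronic energy above the minimum at the reactant end of the path at B3LYP-D3(BJ)/def2-SVP in the gas phase. The blind forecast of 65.0 kcal/mol for the barrier in electronic energy above the minimum at the reactant end of the path at B3LYP-D3(BJ)/def2-SVP in the gas phase came out 30.2 kcal/mol too low. The step comes with a reaction energy of -1.9 kcal/mol in electronic energy between the minima at the two ends of the path at B3LYP-D3(BJ)/def2-SVP in the gas phase.

The saddle point on this path has a single imaginary frequency of 827i cm-1, and the path runs in one stage. Of the stretching of the four forming and breaking bonds in the imaginary mode, C4-C3 makes up 31%, and of the stretching of the four forming and breaking bonds in the imaginary mode, C4-O7 makes up 29%.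

Now the geometry, beginning with the oxygen. The optimised reactant has C4-O7 at 1.42 Å at the reactant end of the path, and the saddle point has C4-O7 at 2.18 Å at the transition state. The forecast of 1.92 Å for C4-O7 came out 0.26 Å too short. For the new bond from O7 to C5, the product has C5-O7 at 1.43 Å at the product end of the path, and the saddle point has C5-O7 at 2.24 Å at the transition state. The forecast of 2.02 Å for C5-O7 came out 0.22 Å too short. The two carbon-carbon bonds in the same structure stand at C4-C3 at 2.23 Å and C5-C3 at 2.32 Å.

How far has each bond come? Here the charges are IAO charges and the bond orders are of Wiberg's kind, in the IAO basis. The saddle point carries a bond order of 0.21 for C4-O7 at the transition state and a bond order of 0.17 for C5-O7. C4-O7 has covered 81% of the way to its product bond order, and C5-O7 has covered 16% of the way to its product bond order. On the carbon side, C5-C3 has covered 74% of the way to its product bond order, and C4-C3 has covered 30% of the way to its product bond order. The oxygen atom has -0.54 e on O7 at the reactant end of the path and -0.85 e on O7 at the transition state. The carbon that receives it has 0.02 e on C5 at the reactant end of the path and 0.20 e on C5 at the transition state. Over the whole exchange, the four forming and breaking bonds have made 50% of their change in bond order on average, and the structure shows a synchronicity of 0.64 at the transition state. The blind forecast that the transition state would be central holds: the saddle point is central.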